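`C[N+:9](C)([O-:1])[CH2:6]/[CH:5]=[CH:8]/C1CCC1>>C[N:9](C)[O:1][C@@H:8](C1CCC1)[CH:5]=[CH2:6]`

`C[N+:9](C)([O-:1])[CH2:6]/[CH:5]=[CH:8]/C1CC1>>C[N:9](C)[O:1][C@@H:8](C1CC1)[CH:5]=[CH2:6]`

The two reactions drawn here belong to one class: read from left to right, each is a [2,3]-Meisenheimer rearrangement of an allylic amine oxide.

The amine oxide end and the allyl chain stay the same in the cyclobutyl member and the cyclopropyl member. In both, N9 carries two methyl groups and O1, with a formal plus charge on N9 and a formal minus charge on O1. The third arm on N9 is the allyl chain: C6 is a methylene bonded to N9, and it leads on to C5, which has a double bond to C8. The bond changes are the same in both reactions. In one step, C8-O1 forms and C6-N9 breaks. C5-C6 rises to a double bond, and C8-C5 drops to a single bond. The nitrogen-oxygen bond stays in place, and the two methyl groups stay on nitrogen.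

The one group changed is the ring. The cyclobutyl member has a ring of four carbons, the cyclopropyl member a ring of three. That ring is bonded directly to C8, one end of the new bond to oxygen, and none of its own carbons is a reacting atom. Each product carries no formal charges. A dimethylamino group sits on O1, O1 sits on C8, and C8 holds the ring, one hydrogen and a vinyl group built from C5 and C6.

No lower barrier is named where the two lie within 1.0 kcal/mol; the barriers are given in electronic energy, in the gas phase; each structure is the one optimised at B3LYP-D3(BJ)/def2-SVP, whatever the level of its energy; either member's barrier starts from the reactant at its lowest located minimum. The cyclobutyl member comes to a barrier of 23.0 kcal/mol at M06-2X/def2-TZVP, the cyclopropyl member to one of 21.9 kcal/mol; between the two lies a gap of 1.1 kcal/mol, the cyclopropyl member being the lower. The cyclobutyl member's barrier stands at 21.0 kcal/mol and the cyclopropyl member's at 20.1 kcal/mol at ωB97M-V/def2-TZVP: the two lie 0.9 kcal/mol apart, too close to call. Going from M06-2X/def2-TZVP to ωB97M-V/def2-TZVP, the barrier of the cyclobutyl member moves by -2.0 kcal/mol, that of the cyclopropyl member by -1.8 kcal/mol; taken as the cyclopropyl member's barrier less the cyclobutyl member's, the gap is -1.1 kcal/mol at M06-2X/def2-TZVP and -0.9 kcal/mol at ωB97M-V/def2-TZVP, a move of 0.2 kcal/mol. With 128 pairs of 81 reactions of this class counted, a barrier's move has a median size of 1.5 kcal/mol, a gap's move one of 0.2 kcal/mol, and eight of ten gaps move by no more than 1.0 kcal/mol; taken over the 80 pairs whose gap is called at M06-2X/def2-TZVP: the same order at ωB97M-V/def2-TZVP in 77, the other order in none, too close to call in 3; this pair is among those counted. Turning to a further pair of the class, what the gap is at M06-2X/def2-TZVP serves as the estimate at ωB97M-V/def2-TZVP, and eight of ten stay within 1.0 kcal/mol of that; the barriers themselves move at least twice as far: 1.5 kcal/mol in the median against 0.2 kcal/mol; these numbers are on the change of level alone, not on how true either level is. This pair's own move of the gap, 0.2 kcal/mol, lies within the 1.0 kcal/mol that covers eight cases of ten; and the order that is called at M06-2X/def2-TZVP cannot be called at ωB97M-V/def2-TZVP.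

How often such an estimate holds was counted on some computed cases of the class; for further cases it may hold less often.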